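`C[C:5](=[CH:3][CH-:10][N+:1](c1ccc([N+](=O)[O-])cc1)=[CH2:4])[CH3:7]>>C[C:5](/[CH:3]=[CH:10]\[N:1](c1ccc([N+](=O)[O-])cc1)[CH3:4])=[CH2:7]`

`COC[N+:1](=[CH2:4])[CH-:10][CH:3]=[C:5](C)[CH3:7]>>COC[N:1]([CH3:4])/[CH:10]=[CH:3]\[C:5](C)=[CH2:7]`

The two reactions shown share their class: either one, taken from left to right as drawn, is a [1,6] shift of hydrogen from a methyl group, cis to the dipole on the far carbon of the vinyl group, to the methylene end of a vinyl azomethine ylide, giving an N-methyl-1-aminodiene.

The single change between the two reactions is the group on N1: the 4-nitrophenyl member carries a 4-nitrophenyl group there, the methoxymethyl member a methoxymethyl group. On the left-hand side of each reaction stands a vinyl azomethine ylide. N1 carries a formal positive charge and is doubly bonded to the methylene carbon C4 and singly bonded to C10, which carries a formal negative charge. C10 is joined to C3, and C3 is doubly bonded to C5. C5 bears two methyl groups, and one of them, C7, holds H7. On the right-hand side stands an aminodiene whose N1 and C10 carry no formal charge. H7-C4 forms and H7-C7 breaks: on this side C4 is a methyl group on N1, and C7 is a methylene end on C5. N1-C4 drops to a single bond, C3-C10 rises to a double bond, C5-C3 drops to a single bond, and C7-C5 rises to a double bond. On each side the changed group stands on N1, an atom with a changing bond, next to C4, the carbon of the new bond to hydrogen. C7 lies four bonds from N1 by way of C10, C3 and C5. In the 4-nitrophenyl member a ring carbon is bonded to N1, and the nitro group stands on the ring position opposite that carbon. In the methoxymethyl member a methylene carbon is bonded to N1, and the ether oxygen stands next to that carbon.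

Only the medium changes; the reaction energies stay electronic and at B3LYP-D3(BJ)/def2-SVP; in the solvent model no structure is relaxed again: reactants and products stand as optimised in the gas phase; both reaction energies are defined alike: the difference between the reactant and the product, each at its lowest located minimum, with the left-hand side subtracted; a difference of 1.0 kcal/mol or less is too close to call; above that, the lower reaction energy is the more negative or less positive one.

In the gas phase the 4-nitrophenyl member shows a reaction energy of -28.4 kcal/mol, the methoxymethyl member one of -21.4 kcal/mol: a difference of 7.0 kcal/mol, and the 4-nitrophenyl member lies lower.

Taken in a conductor-like polarizable continuum model of acetonitrile, the reaction energy is -29.7 kcal/mol in the 4-nitrophenyl member's case and -20.9 kcal/mol in the methoxymethyl member's; the difference comes to 8.8 kcal/mol, and the lower value belongs to the 4-nitrophenyl member.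

The methoxymethyl member's reaction energy less the 4-nitrophenyl member's equals the energy of an exchange on paper, in which the methoxymethyl member's reaction runs forwards and the 4-nitrophenyl member's backwards.

The 4-nitrophenyl member's reaction energy shifts by -1.3 kcal/mol between the gas phase and the conductor-like model of acetonitrile; the methoxymethyl member's shifts by +0.5 kcal/mol; the difference between the two changes by 1.8 kcal/mol, from +7.0 kcal/mol to +8.8 kcal/mol.

For 58 counted pairs from 63 reactions of the class, one reaction energy shifts by 0.8 kcal/mol and a pair's difference by 1.3 kcal/mol (median sizes); in eight pairs out of ten the difference changes by 2.0 kcal/mol at most; for the 51 pairs that can be ranked in the gas phase, the ranking in the conductor-like model of acetonitrile is the same in 51, reversed in none and too close to call in none; this pair was itself counted for the class.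

In the case of one more pair from this class, the difference in the gas phase is kept as the estimate in the conductor-like model of acetonitrile, with 2.0 kcal/mol either way covering eight cases out of ten; the lower member stays the lower in 51 of 51 pairs that can be ranked; for a single reaction energy the median shift, 0.8 kcal/mol, is not above the 1.3 kcal/mol by which a difference changes; the accuracy of the continuum model is not what these counts test.

Held against that rule, this pair's difference changes by 1.8 kcal/mol, within the rule's 2.0 kcal/mol; the 4-nitrophenyl member stays the lower member, in the gas phase and in the conductor-like model of acetonitrile.

How often such an estimate holds was counted on some computed cases of the class; for further cases it may hold less often.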